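`C=C/[CH:4]=[C:2](c1ccc(C)cc1)\[CH:8]=[CH:1]/[CH3:6]>>C=C[CH2:4]/[C:2](c1ccc(C)cc1)=[CH:8]\[CH:1]=[CH2:6]`

`C=C/[CH:4]=[C:2](CC)\[CH:8]=[CH:1]/[CH3:6]>>C=C[CH2:4]/[C:2](CC)=[CH:8]\[CH:1]=[CH2:6]`

One class holds both reactions shown: taken from left to right as drawn, either one is a [1,5]-sigmatropic hydrogen shift.

One group is all that separates the two structures: the 4-methylphenyl member carries a 4-methylphenyl group where the ethyl member carries an ethyl group. On the left-hand side each member is an open carbon chain with three double bonds. At one end of the reacting stretch, C6 is a methyl carbon holding H6 and bonded to C1. C1 is double-bonded to C8, C8 is singly bonded to C2, and C2 is double-bonded to C4, which carries a vinyl group. On the right-hand side C6 is a methylene end, and C4 is a saturated carbon holding H6 between C2 and the vinyl group. The bond changes are the same in both reactions. H6-C4 forms and H6-C6 breaks. C6-C1 rises to a double bond and C8-C2 rises to a double bond. C1-C8 drops to a single bond and C2-C4 drops to a single bond. The changed group stands on C2 on both sides of both reactions. C2 is itself an atom whose bonds change, C4 and C8 are its neighbours in the chain, and H6, C6 and C1 are further off.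

A difference of 1.0 kcal/mol or less is too close to call; above that, the lower reaction energy is the more negative or less positive one; the structures of reactants and products were optimised once, at B3LYP-D3(BJ)/def2-SVP, and both levels use them; either member's reaction energy is a difference between the reactant and the product, each at its lowest located minimum: right-hand side less left-hand side; the four reaction energies are electronic energies, computed for the gas phase. At B3LYP/def2-SVP the 4-methylphenyl member shows a reaction energy of 5.0 kcal/mol, the ethyl member one of 3.6 kcal/mol: the ethyl member is lower in reaction energy by 1.4 kcal/mol. For the reaction energy at B3LYP-D3(BJ)/def2-SVP the calculation returns 5.7 kcal/mol for the 4-methylphenyl member and 4.3 kcal/mol for the ethyl member; the ethyl member's reaction energy is the lower of the two, by 1.4 kcal/mol. The ethyl member's reaction energy less the 4-methylphenyl member's equals the energy of an exchange on paper, in which the ethyl member's reaction runs forwards and the 4-methylphenyl member's backwards. Between B3LYP/def2-SVP and B3LYP-D3(BJ)/def2-SVP the shifts in reaction energy are +0.7 kcal/mol for the 4-methylphenyl member, +0.7 kcal/mol for the ethyl member: the difference stays at -1.4 kcal/mol, the same to the tenth. Within the class (146 counted pairs from 105 reactions), the median shift of a reaction energy is 0.6 kcal/mol in size, the median change of a difference 0.4 kcal/mol; eight in ten differences change by 0.8 kcal/mol or less; a lower member is named at B3LYP/def2-SVP in 77 pairs; at B3LYP-D3(BJ)/def2-SVP that member stays lower in 68, gives way in none, and the call is too close in 9; this pair was itself counted. If the pair is a new one of this class, take the difference as it stands at B3LYP/def2-SVP and use that value at B3LYP-D3(BJ)/def2-SVP: eight pairs out of ten stay within 0.8 kcal/mol; in 68 of the 77 ranked pairs the lower member stays the same; the 0.4 kcal/mol of a difference compares with 0.6 kcal/mol for a reaction energy on its own: larger, though not double; what is measured is the change of level, not the error of either level. The rule holds exactly here: the difference is the same to the tenth at both settings; the ethyl member stays the lower member, at B3LYP/def2-SVP and at B3LYP-D3(BJ)/def2-SVP.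

How often such an estimate holds was counted on some computed cases of the class; for further cases it may hold less often.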